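Student: How high is the barrier when the carboxyl group in `C/N=C(/C)[C@@H](C)C(=O)O` shifts from carbon to nitrogen, and what does the transition state look like?

Tutor: Let me begin with what a forecaster had in hand before any number existed. It saw the two drawn structures, the reactant `C[C@@H:7]([C:6](=O)O)/[C:2](C)=[N:1]\C` and the product `C/[CH:7]=[C:2](/C)[N:1](C)[C:6](=O)O`, the list of bonds that change, and the level and medium of the calculation. It saw no energy, no distance and no bond order.

You can read the structures for yourself. In the reactant the carboxyl carbon C6 is bonded to C7, and C7 is bonded to C2, which is doubly bonded to N1. In the product C6 is bonded to N1, and the double bond stands between C2 and C7. Between the two pictures C6-C7 breaks and N1-C6 forms. N1-C2 drops to a single bond, and C2-C7 rises to a double bond. Nothing is added or split off, so one molecule gives one molecule, and the four reacting atoms form a ring of four at the transition state.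

Now the reasoning from the structures alone. The forecaster reasoned that the lone pair on N1 could attack the trigonal carboxyl carbon while the old bond to C7 loosens. It thought that this would ease a shift which an alkyl carbon should find much harder. The forecaster argued that the small ring should nevertheless keep both partial bonds to C6 long, so it expected the climb to stay costly. The forecaster judged that the product should lie below the reactant, which might pull the transition state toward the reactant side. It reasoned that four-centred shifts would be tight and synchronous, so the transition state was expected to be central. The breaking bond was expected to be a little longer than the forming one.

Then the calculation. For the geometry of the four-membered ring, the saddle point shows 2.09 Å for C6-C7 and 1.51 Å for N1-C6 at the transition state. To read how much of each bond is there, one convention is needed: charges are IAO charges and bond orders are Wiberg bond orders in the IAO basis, at B3LYP-D3(BJ)/def2-SVP on the data set's geometries. The calculation gives a C6-C7 bond order of 0.40 at the transition state and an N1-C6 bond order of 0.82. The two bonds of the skeleton that exchange their double-bond character show an N1-C2 bond order of 1.50 and a C2-C7 bond order of 1.22. On how much each bond to C6 has changed: C6-C7 has made 59% of its change in bond order, and N1-C6 has made 70% of its change in bond order. As an average, the two forming and breaking bonds have made 64% of their change in bond order on average. The charges that the calculation gives are 0.53 e on C6, -0.09 e on N1 and -0.30 e on C7.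

Your question about the height needs a convention as well: energies are given in electronic energy at B3LYP-D3/TZVP in the gas phase, unless something else is named, and a barrier is counted from the reactant as the data set optimised it on its own. Bond orders and charges are ours, at B3LYP-D3(BJ)/def2-SVP on the geometries of the RGD1 data set; the energies are that set's own, at B3LYP-D3/TZVP; the set assigned the saddle point to this reaction with a trained classifier, and it reports no path followed from it at a DFT level. The data set lists this step in the opposite direction: the side told here as the reactant is the one that it lists as the product, and the barrier told here is counted from the data set's own energies of the saddle point and of that side. With that settled, the calculation gives a barrier in electronic energy at B3LYP-D3/TZVP in the gas phase (above the reactant as the data set optimised it on its own) that comes to 53.1 kcal/mol. For the balance between the two sides it gives a -4.0 kcal/mol reaction energy in electronic energy at B3LYP-D3/TZVP in the gas phase (between the molecules of the two sides, each as the data set optimised it on its own). For the way back it gives a reverse barrier of 57.1 kcal/mol in electronic energy at B3LYP-D3/TZVP in the gas phase (above the product as the data set optimised it on its own).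

Now we can go through the items one at a time. On the height of the climb: the blind forecast of 37.0 kcal/mol for the barrier in electronic energy at B3LYP-D3/TZVP in the gas phase (above the reactant as the data set optimised it on its own) was 16.1 kcal/mol too low. On the breaking bond: the blind forecast of 2.05 Å for C6-C7 at the transition state was 0.04 Å too short, which counts as a hit. On the forming bond: the forecast of 1.95 Å for N1-C6 was 0.44 Å too long. On the position of the saddle point: the blind forecast that the transition state would be central does not hold: the saddle point is late.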